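Bonds to be made and broken, by atom label, stand in `C[S@@+:9]([CH2-:3])[CH:5](C)[CH3:1]>>C[S:9][CH3:3].C[CH:5]=[CH2:1]`: H1-C3 is made, H1-C1 and C5-S9 are broken. The step drawn here, read from left to right, is an alpha',beta elimination of a free sulfonium ylide over five centres, the ylide carbon taking the beta hydrogen, giving an alkene and a sulfide. The reactant is a neutral molecule with two formal charges: plus on S9 and minus on the methylene carbon C3, which is bonded to S9. S9, drawn as a stereocentre, also bears a methyl group and C5. C5 carries one hydrogen, a methyl group and C1, and C1 is a methyl carbon whose hydrogens include H1. In the products C3 is a methyl carbon holding the former H1, and S9 is the neutral sulfur of dimethyl sulfide, with two methyl groups. C1-C5 rises to a double bond in propene, where C1 is the methylene end and C5 carries the methyl group. The geometries are those optimised in the gas phase, and a solvent model enters by single-point energies on them; every barrier here is an electronic energy at B3LYP-D3(BJ)/def2-SVP; as its zero a barrier has the reactant at its lowest located minimum. For this step a barrier of 12.0 kcal/mol in the gas phase stands beside one of 13.6 kcal/mol in a conductor-like polarizable continuum model of acetonitrile: the change of medium shifts the barrier by +1.6 kcal/mol. In the class as counted, 62 steps, a median shift of +1.2 kcal/mol is found, and a span of +0.3 kcal/mol to +2.2 kcal/mol for eight of ten; this step is one of the counted; it lies within that span. For a further step that belongs to this class, add 1.2 kcal/mol to its barrier in the gas phase to estimate the one in the conductor-like model of acetonitrile; the margin that goes with the estimate is 1.0 kcal/mol (so far does the span reach from its median); the margin speaks of the shift alone and leaves open whether the continuum model is right; the margin of this class is larger than half of its median shift (1.0 kcal/mol against 1.2 kcal/mol): in eight of ten counted steps the barrier shifts the same way, by +0.3 kcal/mol at one end and +2.2 kcal/mol at the other, so the class gives the direction and not the size. With this step's own numbers the rule reads 12.0 kcal/mol plus 1.2 kcal/mol, or 13.2 kcal/mol; the barrier computed in the conductor-like model of acetonitrile is 13.6 kcal/mol, and that leaves 0.4 kcal/mol, inside the margin; had nothing been added, 1.6 kcal/mol would lie between the two. On the same geometries the more reliable ωB97M-V/def2-TZVP gives this step a gas-phase barrier of 22.0 kcal/mol.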